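Let us start with what the forecaster has on the board and what it lacks. It has the drawn reactant `C[C:4]1=[C:6](C)[CH:2]([OH:8])N1`, the drawn product `C[C:4]1([OH:8])N[CH:2]=[C:6]1C`, and the list of bonds that change. It has no geometry of any saddle point and no energy at all.

We read the drawing ourselves. The hydroxyl oxygen O8 sits on C2, a ring carbon that also carries a hydrogen and is bonded to the ring nitrogen. C4 is bonded to the same nitrogen, bears a methyl group and is doubly bonded to C6. In the product O8 is on C4. C2-O8 breaks and C4-O8 forms. C4-C6 drops to a single bond, and C2-C6 rises to a double bond. The reacting atoms C2, C6, C4 and O8 close a ring of four atoms at the transition state.

Now the forecast. The forecaster reasoned that both carbon termini lie next to the nitrogen, so that its lone pair could steady positive charge at either end. It pictured the hydroxyl group travelling as a largely anionic fragment across the three-carbon unit. The forecaster argued that nothing in the medium could support a free ion pair, so that the oxygen should bridge both carbons during the shift. It thought the reach across from one carbon to the other would be awkward and costly, and it expected the nitrogen to take something off that cost. The forecaster judged that the substitution differences between the two sides should roughly cancel. With that little driving force the oxygen should stand about equidistant from the two carbons at the saddle point. It expected the breaking bond to be stretched somewhat less than the forming one, since it thought the methyl-bearing carbon would let the incoming oxygen approach less closely.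

We turn to the optimised structures and begin with the geometry. Our reference for an intact bond is C2-O8 at 1.39 Å at the reactant end of the path, and on the other side we find C4-O8 at 1.39 Å at the product end of the path. The saddle point itself carries a single imaginary frequency of 699i cm-1. For the new bond the optimised saddle point has C4-O8 at 2.04 Å at the transition state. On this distance, the forecast of 2.10 Å for C4-O8 was 0.06 Å too long, which counts as a hit. The old bond comes next, and we find C2-O8 at 2.03 Å. The forecast of 2.00 Å for C2-O8 was 0.03 Å too short, which counts as a hit.

Next we ask how the bonding is shared out around the four-atom ring. A word on definitions: the charges are IAO charges and the bond orders are of Wiberg's kind, in the IAO basis. Around the oxygen the calculation shows a C4-O8 bond order of 0.39 at the transition state and a C2-O8 bond order of 0.40. Along the carbon backbone we read a C4-C6 bond order of 1.29 and a C2-C6 bond order of 1.37. In terms of progress, the two forming and breaking bonds have made 50% of their change in bond order on average. As to where the saddle point lies along the path, the blind forecast that the transition state would be central holds: the saddle point is central.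

The charges on the migrating oxygen are worth writing down as a pair. We have O8 with a charge of -0.51 e at the reactant end of the path, and then O8 with a charge of -0.70 e at the transition state.

What remains is the height of the climb. The convention for our energies: what follows is electronic energy at B3LYP-D3(BJ)/def2-SVP in the gas phase wherever nothing else is named, with each barrier counted from the minimum at the reactant end of the path. Between the two ends we obtain a reaction energy in electronic energy between the minima at the two ends of the path at B3LYP-D3(BJ)/def2-SVP in the gas phase that comes to 1.9 kcal/mol. Two other functionals were applied to the same geometries, and one of them yields an 88.0 kcal/mol barrier in electronic energy above the minimum at the reactant end of the path at M06-2X/def2-TZVP//B3LYP-D3(BJ)/def2-SVP in the gas phase. The other yields an 83.9 kcal/mol barrier in electronic energy above the minimum at the reactant end of the path at ωB97M-V/def2-TZVP//B3LYP-D3(BJ)/def2-SVP in the gas phase. On the optimisation surface itself the shift faces an 85.6 kcal/mol barrier in electronic energy above the minimum at the reactant end of the path at B3LYP-D3(BJ)/def2-SVP in the gas phase. For this quantity, the blind forecast of 38.0 kcal/mol for the barrier in electronic energy above the minimum at the reactant end of the path at B3LYP-D3(BJ)/def2-SVP in the gas phase was 47.6 kcal/mol too low.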